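As drawn, the reacting atoms of the reaction `O=[S@:1]1[CH2:7][CH:3]=[CH:8][C@@H:6](c2ccc(Br)cc2)[O:2]1>>O=[S:1]=[O:2].Brc1ccc(/[CH:6]=[CH:8]\[CH:3]=[CH2:7])cc1` bear a para-bromophenyl group on C6 and an exocyclic oxygen on S1, while C7 is a methylene carbon and C3 and C8 each carry one hydrogen. As drawn, from left to right, this step is a retro-hetero-Diels-Alder loss of sulfur dioxide from a sultine to a diene. The reactant is a six-membered ring made up of S1, O2, C6, C8, C3 and C7. Its sulfur is bonded to the ring oxygen O2 and to the methylene carbon C7, and a carbon-carbon double bond joins C3 and C8. C6 is bonded to O2, to C8, to the aryl ring and to one hydrogen, and both S1 and C6 are drawn as stereocentres. Two bonds break: C7-S1 and C6-O2. S1 leaves with both its oxygens as sulfur dioxide, in which O2-S1 rises to a double bond. In the carbon chain, C3-C8 drops to a single bond, while C7-C3 and C8-C6 each rise to a double bond. The new open diene ends in a terminal methylene at C7, has the aryl group and C3 drawn cis across C8-C6, and holds no stereocentre. B3LYP-D3(BJ)/def2-SVP for energies, geometries and harmonic frequencies alike, an ideal gas at 298.15 K and 1 atm; in this class one molecule passes through the saddle point, and barriers count from the reactant at its lowest located minimum. The path computed for this step runs through the exo saddle point. Three terms lead from the electronic barrier to the free energy of activation: zero-point energy, thermal enthalpy, and minus the temperature times the entropy, each as a change. A correction of -1.6 kcal/mol leads from this step's barrier of 20.9 kcal/mol in electronic energy to 19.3 kcal/mol in free energy. Four in five of 324 counted steps of the class show a correction from -2.3 kcal/mol to -1.2 kcal/mol, median -1.9 kcal/mol; this step's correction lies inside that range. An estimate for a further step of the class: its electronic barrier with 1.9 kcal/mol taken off, give or take 0.7 kcal/mol; at least four counted steps in five bear that out. 20.9 kcal/mol less 1.9 kcal/mol leaves 19.0 kcal/mol; computed: 19.3 kcal/mol; the gap, 0.3 kcal/mol, lies inside the margin.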